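As drawn, the reactant `c1cc[c:8]([N+:5]#[C-:2])c(C2OCCO2)c1` has two groups on neighbouring carbons of a benzene ring, and the product is `c1cc[c:8]([C:2]#[N:5])c(C2OCCO2)c1`. As drawn, from left to right, this step is a rearrangement of an isocyanide to a nitrile. The reactant is an isocyanide: C8 is a ring carbon bearing the isocyano group through N5, and C2 is the terminal atom of that group, joined to N5 by a triple bond. N5 carries a formal positive charge and C2 a formal negative charge. C2 has no further substituent. One ring neighbour of C8 bears a hydrogen, and the other bears the second group, a cyclic acetal. That acetal is a five-membered ring of three carbons and two oxygens, attached to the benzene ring through the carbon that lies between the two oxygens. On the product side, the C8-C2 bond forms, joining the ring carbon to the atom that was terminal, and the C8-N5 bond breaks. The product is a nitrile: C8 bears the cyano group through C2, N5 is now the terminal atom, and neither C2 nor N5 carries a formal charge. Both levels are run on one set of geometries, from B3LYP-D3(BJ)/def2-SVP; all energies are electronic energies in the gas phase; each reaction energy is taken between the reactant and the product, each at its lowest located minimum. This step's reaction energy reads -20.3 kcal/mol at B3LYP-D3(BJ)/def2-SVP and -21.6 kcal/mol at B3LYP-D3(BJ)/def2-TZVP; that is a shift of -1.3 kcal/mol. Over 192 counted steps of this class, the median shift is -1.6 kcal/mol and eight of ten fall between -1.7 kcal/mol and -1.3 kcal/mol; this step, one of those counted, lies at the upper end of that span. With a further step of this class in hand, the class's rule gives its reaction energy at B3LYP-D3(BJ)/def2-TZVP as the one at B3LYP-D3(BJ)/def2-SVP less 1.6 kcal/mol; the margin is 0.3 kcal/mol, that span's farthest reach from its median; the margin tells how well the one level can stand in for the other in this class, not how accurate either is. For this step the rule yields -20.3 kcal/mol less 1.6 kcal/mol, that is -21.9 kcal/mol; the value computed at B3LYP-D3(BJ)/def2-TZVP is -21.6 kcal/mol; 0.3 kcal/mol apart, inside the margin.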